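What barrier does this step have in two kinds of calculation, and where does it stand among its like?

Start with the groups around the reacting atoms, as drawn in `C[N:9]=[C:6]=O.C/[CH:4]=[CH:7]\N>>C[N:9]1[C:6](=O)[C@H:7](N)[C@@H:4]1C`: a methyl group sits on N9, an oxygen is doubly bonded to C6, a methyl group sits on C4 and an amino group sits on C7. The steps classed with this one are steps that start from two molecules, taken from a public data set and computed anew; they share one pattern of bonds with it: a carbon-carbon bond forms, a carbon-nitrogen bond forms, a carbon-carbon double bond becomes a single bond and a carbon-nitrogen double bond becomes a single bond. Of a structure only the changing bonds, and which of them have an atom in common, decide on membership; 10 non-hydrogen atoms is the largest member's size.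

Now take the molecules one at a time. One is methyl isocyanate, a chain of N9, C6 and oxygen joined by two double bonds. The other is an enamine, the cis form as drawn, in which C4 and C7 each carry one hydrogen. Two bonds form between them. C6-C7 forms, joining the isocyanate carbon to the carbon with the amino group, and N9-C4 forms, joining the isocyanate nitrogen to the carbon with the methyl group. C7-C4 drops to a single bond, and N9-C6 drops to a single bond. At the saddle point N9, C6, C7 and C4 form a ring of four atoms. The product is a beta-lactam, a four-membered cyclic amide. In it C6 bears the carbonyl oxygen between its ring neighbours N9 and C7, while C7 bears the amino group and C4 the methyl group.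

The geometries come from B3LYP-D3(BJ)/def2-SVP; the barriers, electronic energies in the gas phase, count from the separated molecules. The barrier of this step: 39.9 kcal/mol at M06-2X/def2-TZVP; 36.8 kcal/mol at ωB97M-V/def2-TZVP; the move, -3.1 kcal/mol. Among the 85 steps of its class computed alike the median move is -1.0 kcal/mol; between -2.0 kcal/mol and -0.4 kcal/mol lie eight of ten: this step lies under the lower end of that span. To estimate the barrier at ωB97M-V/def2-TZVP of a next step computed alike, take its barrier at M06-2X/def2-TZVP, add the median of the class and keep 1.0 kcal/mol as allowance; eight of ten or more of the counted steps lay inside. Taken as it is, this step's barrier at M06-2X/def2-TZVP misses the one at ωB97M-V/def2-TZVP by 3.1 kcal/mol; once the median is added the distance is 2.1 kcal/mol (the sum: 38.9 kcal/mol): outside the allowance. This step belongs to the 85 steps counted.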